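On seeing `COC(O)=C(N)N` set against `[H]/N=C(\N)C1(O)CO1` and `[H][H]`, the forecaster thought of a loss of dihydrogen from two positions that lie apart in the molecule. The forecaster reasoned that neither hydrogen would be hydridic or acidic enough to let the new bond between them form readily. It reasoned further that bringing a methyl hydrogen toward a hydrogen on nitrogen across the carbon-carbon double bond should be costly. Closure of the three-membered ring was expected to add to the cost, so a barrier beyond thermal reach was expected. The forecaster judged that the products should lie above the reactant in energy, and it concluded that the transition state should therefore resemble them, with both bonds to hydrogen stretched. For the two stretched bonds, the forecaster argued that the bond from nitrogen to hydrogen would be the shorter at the saddle point, since it thought that bond shorter and somewhat more polar to begin with.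

What the drawn structures require can be read from the labelled reaction, `N[C:8](=[C:7](O)O[CH3:3])[NH2:4]>>[H]/[N:4]=[C:8](\N)[C:7]1(O)O[CH2:3]1.[H][H]`. The methoxy carbon C3 gives up H3 and the amino nitrogen N4 gives up H4. C3-H3 breaks, N4-H4 breaks, H4-H3 forms, and C3-C7 forms, which closes a ring of three atoms made of C3, C7 and the oxygen between them. In the drawings C7-C8 drops to a single bond and C8-N4 rises to a double bond. The reacting atoms H3, C3, C7, C8, N4 and H4 form a ring of six atoms at the transition state.

The geometry comes before the energy. In the optimised structures the methyl bond starts as C3-H3 measuring 1.11 Å at the reactant end of the path, and the saddle point has C3-H3 measuring 1.76 Å at the transition state. On this length, the forecast of 1.55 Å for C3-H3 is 0.21 Å shorter than the calculated value. The bond on nitrogen begins as N4-H4 measuring 1.02 Å at the reactant end of the path and is found as N4-H4 measuring 1.53 Å at the transition state. The forecast of 1.40 Å for N4-H4 is 0.13 Å shorter than the calculated value and counts as a hit. The two forming contacts complete the ring: the same structure shows H4-H3 measuring 0.89 Å and C3-C7 measuring 1.96 Å, to be set against H4-H3 measuring 0.77 Å at the product end of the path and C3-C7 measuring 1.46 Å.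

How far each bond has changed is a question of bond order; throughout, by bond order is meant the Wiberg bond order in the IAO basis, by charge the IAO charge, at B3LYP-D3(BJ)/def2-SVP. For the two breaking bonds, the bond order of C3-H3 at the transition state, 0.26, and that of N4-H4, 0.28, are about the same, and along the path C3-H3 and N4-H4 change together. For the two forming bonds, the bond order of H4-H3 at the transition state, 0.62, is larger than that of C3-C7, 0.42. The backbone has responded as well, with a C7-C8 bond order of 1.24 at the transition state and a C8-N4 bond order of 1.47. Expressed as progress, C3-H3 has covered 72% of the way to its product bond order and C3-C7 has covered 43% of the way to its product bond order. On average the four forming and breaking bonds stand at 62% of their change in bond order. As to where the saddle point lies along the path, the blind forecast that the transition state would be late holds: the transition state is late.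

The hydrogens also differ in charge between the two points. H4 carries a charge of 0.26 e on H4 at the reactant end of the path and a charge of 0.06 e on H4 at the transition state; for H3 the values are a charge of 0.12 e on H3 at the reactant end of the path and a charge of -0.06 e on H3 at the transition state.

There remains the energy, for which a convention is needed: energies are given in electronic energy at ωB97M-V/def2-TZVP//B3LYP-D3(BJ)/def2-SVP in the gas phase, unless something else is named, and a barrier is counted from the minimum at the reactant end of the path. The path runs in one stage. Between its ends the calculation finds a 25.0 kcal/mol reaction energy in electronic energy between the minima at the two ends of the path at ωB97M-V/def2-TZVP//B3LYP-D3(BJ)/def2-SVP in the gas phase. The single saddle point corresponds to a barrier in electronic energy above the minimum at the reactant end of the path at ωB97M-V/def2-TZVP//B3LYP-D3(BJ)/def2-SVP in the gas phase that comes to 95.5 kcal/mol. Against that figure, the blind forecast of 98.0 kcal/mol for the barrier in electronic energy above the minimum at the reactant end of the path at ωB97M-V/def2-TZVP//B3LYP-D3(BJ)/def2-SVP in the gas phase lies 2.5 kcal/mol over the calculated value.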